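What does the transition state of this step look like, and how high is its barrier?

The step as drawn is `CC1(C)Oc2ccc(C#N)cc2[C@@H](Oc2ccc(=O)[nH]n2)[C@]1(C)[OH:7].CN(C)c1cc[n+:6]([C:8](C)=O)cc1.CC(=O)[O-:3]>>CC1(C)Oc2ccc(C#N)cc2[C@@H](Oc2ccc(=O)[nH]n2)[C@]1(C)[O:7][C:8](C)=O.CC(=O)[OH:3].CN(C)c1cc[n:6]cc1`. What happens here is an acyl transfer from an acyl pyridinium ion to an alcohol, with a carboxylate taking the proton.

Begin with the structures. The substrate holds a six-membered ring fused to a benzene ring that bears the cyano group. O7 is a hydroxyl oxygen carrying H7, and it is bonded to a ring carbon that also bears a methyl group. One neighbour of that carbon bears two methyl groups; the other bears an oxygen linked to a ring with two nitrogens. In the acetyl dimethylaminopyridinium, C8 is the carbonyl carbon of the acetyl group and is bonded to N6, the ring nitrogen with the positive formal charge. The dimethylamino group stands on the ring carbon opposite N6. In the acetate, O3 bears the negative formal charge.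

O7-C8 forms and C8-N6 breaks. O7-H7 breaks and H7-O3 forms. In the products, N6 is a neutral ring nitrogen.

At the transition state, how close is O7 to C8, and how long is C8-N6? Which oxygen is H7 nearer to?

Take C8 here. The saddle point shows O7-C8 measuring 1.92 Å at the saddle and C8-N6 at 1.54 Å at the transition state. The reactant has C8-N6 at 1.47 Å in the path's first minimum, and the product has O7-C8 measuring 1.35 Å at the path's end.

Now take H7. The computed structure shows O7-H7 of length 1.45 Å at the transition state and H7-O3 at 1.06 Å in the transition state. The reactant has O7-H7 of length 1.00 Å at the start of the path, and the product has an H7-O3 distance of 1.01 Å at the end of the path.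

How much bonding do these distances carry? GFN2-xTB gave the bond orders, of Wiberg's kind. Around C8, the calculation yields a bond order of 0.37 for O7-C8 at the saddle and a bond order of 0.80 for C8-N6. Around H7, the computed structure has a bond order of 0.65 for H7-O3 and a bond order of 0.18 for O7-H7.

That leaves the energies: how large is the barrier, and where does the step finish?

Energies and structures were taken from the neural network potential OrbMol v2. The potential mimics ωB97M-V with def2-TZVPD. Every electronic energy carries a correction from a small network trained on related steps at the potential's target DFT level. Gas-phase electronic energy is meant, measured from the minimum at the start of the path; at the reactant end the molecules form one complex. For this acetyl and proton transfer, the computation shows an activation barrier of 12.4 kcal/mol. The step as a whole comes out with a -14.9 kcal/mol reaction energy, from the first minimum to the last, with the products together as one complex. The start is one located arrangement of the partners, in one conformer, which need not be the lowest. Zero-point energy is not part of the electronic energies, and a hydrogen moves in this step. A hydrogen bond that is not drawn joins the former H7 to N6 at the end. The path ends with the pyridine off the carbon, and a shallow adduct in between cannot be ruled out at the reference level.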